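In `o1[cH:3][cH:5][cH:7][cH:6]1` the ring oxygen is bonded to both C3 and C6, the two carbons that act as the reacting ends of the diene, while C5 and C7 carry hydrogen alone. In `CO/[CH:9]=[CH:1]/C#N` the double bond C9-C1 bears a methoxy group on C9 and a cyano group on C1, and the two groups are drawn trans to each other. Each alkene carbon therefore has one substituent and one hydrogen, and each reacting end of the diene has the ring oxygen beside it.

The drawn structures fix what has to change. C3-C9 forms and C6-C1 forms, and a new six-membered carbocycle closes with the oxygen left as a bridge between C3 and C6. C5-C7 rises to a double bond. C3-C5 drops to a single bond, C7-C6 drops to a single bond and C9-C1 drops to a single bond. At the transition state the reacting atoms form a ring of six atoms.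

Both paths make and change the very same bonds, and the fork lies in the name. One path is endo and leads to `CO[C@H:9]1[C@H:1](C#N)[C@@H:6]2[CH:7]=[CH:5][C@H:3]1O2`. The other is exo and leads to `CO[C@@H:9]1[C@@H:1](C#N)[C@@H:6]2[CH:7]=[CH:5][C@H:3]1O2`. The two products differ in configuration at C9 and at C1.

The forecaster pictured the cyano group beneath the diene on the endo path and the methoxy group beneath it on the exo path. It reasoned that the small linear cyano group would cost little in that position and would add a weak attraction. The forecaster expected mild repulsion between the lone pairs of the methoxy oxygen and the diene. The forecaster argued that both effects would point the same way. The forecaster expected that the endo path would have the lower barrier.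

The level is ωB97M-V/def2-TZVP//B3LYP-D3(BJ)/def2-SVP in the gas phase and the energies are given in electronic energy, unless something else is named; a barrier is counted from the separated molecules. The blind forecast that the endo path would have the lower barrier does not hold: the barrier in electronic energy above the separated molecules at ωB97M-V/def2-TZVP//B3LYP-D3(BJ)/def2-SVP in the gas phase on the exo path, 28.2 kcal/mol, and that on the endo path, 27.7 kcal/mol, are about the same. Expressed as a gap, the barrier in electronic energy above the separated molecules at ωB97M-V/def2-TZVP//B3LYP-D3(BJ)/def2-SVP in the gas phase of the endo path and that of the exo path lie 0.5 kcal/mol apart, which counts as about the same. The endo path and the exo path lie too close to name a winner.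

The saddle points themselves come next. Charges are IAO charges and bond orders are Wiberg bond orders in the IAO basis, at B3LYP-D3(BJ)/def2-SVP. The transition state is central in both paths. Across the two structures, the two paths are about the same in the mean share of their change in bond order that the two forming bonds have made, the charge on C3, the charge on C6, the charge on C9 and the charge on C1, all at the transition state. A separate measure remains for each structure: the calculation assigns a synchronicity of 0.83 at the endo transition state and a synchronicity of 0.78 at the exo transition state. Of the two forming bonds on the exo path, C3-C9 is further along than C6-C1 at the exo transition state.

Each path ends in its own product, and the energy of the whole reaction can be set beside the barriers. The reaction energy in electronic energy between the separate, relaxed molecules of the two sides at ωB97M-V/def2-TZVP//B3LYP-D3(BJ)/def2-SVP in the gas phase on the exo path, -7.4 kcal/mol, and that on the endo path, -7.5 kcal/mol, are about the same.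

A final comparison returns to the barriers themselves. The barrier in electronic energy above the separated molecules at B3LYP-D3(BJ)/def2-SVP in the gas phase on the exo path, 25.7 kcal/mol, and that on the endo path, 24.9 kcal/mol, are about the same.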